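The hydrogen member as drawn: `C1C[C@H:5]2[N:1]=[N:3][C@@H:6]1[CH:4]=[N:9]2>>C1C[CH:5]=[N:9][CH:4]=[CH:6]1.[N:3]#[N:1]`. The dimethylcarbamoyl member as drawn: `CN(C)C(=O)[C@H]1C[C@H:5]2[N:1]=[N:3][C@@H:6]1[CH:4]=[N:9]2>>CN(C)C(=O)[C@H]1C[CH:5]=[N:9][CH:4]=[CH:6]1.[N:3]#[N:1]`. The two reactions shown share their class: either one, taken from left to right as drawn, is a retro-Diels-Alder loss of dinitrogen from the bridged adduct of an azine and an alkene or allene.

Same in both: the left-hand side is one bicyclic molecule with bridgeheads C5 and C6, linked by three two-atom bridges: N1 with N3, C4 with N9, and a pair of unlabelled ring carbons. The right-hand side is two molecules: dinitrogen from N1 and N3, and a six-membered ring through C5, N9, C4 and C6 plus those two unlabelled carbons. Bonds gone on the right: C6-N3 and N1-C5, the two that tied the nitrogen bridge to the bridgeheads. N3-N1, double on the left, is triple on the right. C6-C4 rises to a double bond, C5-N9 rises to a double bond, and N9-C4 drops to a single bond.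

The changed group: the hydrogen member has a hydrogen on the unlabelled ring carbon bonded to C6, and the dimethylcarbamoyl member has the dimethylcarbamoyl group there, attached through its carbonyl carbon. That ring carbon is next to C6 on both sides, and a ring methylene stands between it and C5. The group sits on no atom whose bonds change, on the left or on the right.

The reaction energies compared are electronic ones, from the single level B3LYP-D3(BJ)/def2-SVP; right-hand side less left-hand side, taken between the separate, relaxed molecules of the two sides: that is either member's reaction energy; which member has the lower, that is the more negative, reaction energy is said only for differences above 1.0 kcal/mol; the four numbers rest on the structures optimised in the gas phase. The hydrogen member's reaction energy in the gas phase amounts to -30.2 kcal/mol, the dimethylcarbamoyl member's to -31.6 kcal/mol; the dimethylcarbamoyl member's reaction energy is the lower of the two, by 1.4 kcal/mol. For the reaction energy in a conductor-like polarizable continuum model of toluene the calculation returns -28.6 kcal/mol for the hydrogen member and -29.8 kcal/mol for the dimethylcarbamoyl member: the dimethylcarbamoyl member is lower in reaction energy by 1.2 kcal/mol. The dimethylcarbamoyl member's reaction energy less the hydrogen member's equals the energy of an exchange on paper, in which the dimethylcarbamoyl member's reaction runs forwards and the hydrogen member's backwards. Between the gas phase and the conductor-like model of toluene the shifts in reaction energy are +1.6 kcal/mol for the hydrogen member, +1.8 kcal/mol for the dimethylcarbamoyl member; that takes the difference from -1.4 kcal/mol to -1.2 kcal/mol: a change of 0.2 kcal/mol. From 385 reactions of this class 416 pairs were formed and counted: a pair's difference changes by a median of 0.2 kcal/mol, against 1.3 kcal/mol for a reaction energy alone, both as sizes; in eight pairs out of ten the change is 0.4 kcal/mol or less; a lower member can be named in the gas phase in 191 pairs: in the conductor-like model of toluene the same member is lower in 179, the other in none, and the call is too close in 12; this pair was itself counted for the class. Given a further pair from this class, carry the difference in the gas phase over unchanged; eight times out of ten the difference in the conductor-like model of toluene lies within 0.4 kcal/mol of that; the ranking is kept in 179 of 191 ranked pairs; single reaction energies are shifted at least twice as much, 1.3 kcal/mol against 0.2 kcal/mol in the median; whether the continuum model is right in itself, these counts do not say. Carried over unchanged, this pair's difference would be off by 0.2 kcal/mol, within the 0.4 kcal/mol allowed; the dimethylcarbamoyl member stays the lower member, in the gas phase and in the conductor-like model of toluene.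

How often such an estimate holds was counted on some computed cases of the class; for further cases it may hold less often.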